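Bonds to track in `C[C:9]#[C:5]C.Br[B:8](Br)[Br:4]>>C/[C:9](=[C:5](\C)[Br:4])[B:8](Br)Br`: C9-B8 and C5-Br4 to make, B8-Br4 to break. The step drawn here, read from left to right, is a haloboration of an alkyne, boron and the halogen adding to one side over four centres. The alkyne `C[C:9]#[C:5]C` is dimethylacetylene: a triple bond between C9 and C5, with one methyl group on each of those two carbons. The other molecule, `Br[B:8](Br)[Br:4]`, is boron tribromide: B8 carries three bromines, and Br4 is the one that crosses to carbon. New in the product `C/[C:5]([Br:4])=[C:9](\C)[B:8](Br)Br`: C9-C5 is now a double bond, C9 bears a methyl group and B8, C5 bears a methyl group and Br4, and B8 is left with two bromines beside C9. As drawn, B8 and Br4 stand cis across that double bond, and the two methyl groups stand cis as well. Barriers from the separated molecules, in electronic energy, in the gas phase, on geometries optimised at B3LYP-D3(BJ)/def2-SVP. At B3LYP/def2-SVP this step's barrier is 12.9 kcal/mol, at B3LYP-D3(BJ)/def2-SVP 3.5 kcal/mol: a move by -9.4 kcal/mol. That move has a median of -8.0 kcal/mol in its class (53 steps computed alike) and runs from -10.4 kcal/mol to -6.1 kcal/mol in eight of ten: this step lies inside that span. Take the barrier at B3LYP/def2-SVP of a next step computed alike and add the median of its class; the barrier at B3LYP-D3(BJ)/def2-SVP should lie within 2.4 kcal/mol of that: eight of ten or more of the counted steps lay inside. If nothing is added, this step's barrier at B3LYP/def2-SVP is 9.4 kcal/mol off the one at B3LYP-D3(BJ)/def2-SVP; once the median is added the distance is 1.4 kcal/mol (the sum: 4.9 kcal/mol): within the allowance. This step is one of the 53 steps counted.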